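Start with what sits on the reacting atoms in `CC(C)(C)[N+:9](=[CH2:2])[O-:3].N#CC[CH:7]=[CH2:6]>>CC(C)(C)[N:9]1[CH2:2][CH2:6][C@@H:7](CC#N)[O:3]1`. C2 is a bare methylene end, double-bonded to N9, which carries a tert-butyl group and a formal positive charge, and O3 on that same nitrogen carries the formal negative charge. On the alkene, C6 is a terminal methylene and C7 carries the cyanomethyl group, whose cyano group stands one saturated carbon away from the double bond. As drawn, from left to right, this step is a 1,3-dipolar cycloaddition of a nitrone to an alkene. Two bonds form, C2-C6 and O3-C7, and the product `CC(C)(C)[N:9]1[CH2:2][CH2:6][C@@H:7](CC#N)[O:3]1` is a ring of five atoms with the cyanomethyl group on C7. C2-N9 and C6-C7 each drop to a single bond. The calculated transition state is the exo one.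

From these structures the forecaster reasoned that the unsubstituted nitrone carbon would keep the barrier down. The forecaster judged the cyano group to be a weak inductive acceptor with no conjugation to the double bond. It reasoned that the alkene was otherwise ordinary, so the barrier should be that of an unactivated nitrone addition, lowered a little. The forecaster reasoned that two pi bonds would be traded for two sigma bonds, and that the lost charge separation of the nitrone would be more than repaid. The step should therefore run strongly downhill.

Now for numbers. What follows is electronic energy at ωB97M-V/def2-TZVP on geometries from B3LYP-D3(BJ)/def2-SVP in the gas phase, with each barrier counted from the separated molecules, wherever nothing else is named. The climb to the saddle point comes out as a barrier of 8.5 kcal/mol above the separated molecules, in electronic energy at ωB97M-V/def2-TZVP//B3LYP-D3(BJ)/def2-SVP in the gas phase. The blind forecast of 15.5 kcal/mol for the barrier in electronic energy above the separated molecules at ωB97M-V/def2-TZVP//B3LYP-D3(BJ)/def2-SVP in the gas phase turned out 7.0 kcal/mol too high.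

The same saddle point also carries a barrier of 16.2 kcal/mol above the complex of the two partners, in electronic energy at ωB97M-V/def2-TZVP//B3LYP-D3(BJ)/def2-SVP in the gas phase. How far apart do the two starting points lie? Counted from the complex of the two partners the barrier in electronic energy at B3LYP-D3(BJ)/def2-SVP in the gas phase is 9.9 kcal/mol higher than counted from the separated molecules. The depth of the complex is no sharp number here: in a double-zeta basis close partners borrow each other's basis functions, and that lowers both the complex and the transition state by a few kcal/mol against the separated molecules.

Now keep the structures and change the method. On the geometries optimised at B3LYP-D3(BJ)/def2-SVP, the saddle point's and those of the minima on both sides, the barrier in electronic energy above the separated molecules in the gas phase comes to 3.4 kcal/mol at B3LYP-D3(BJ)/def2-SVP, 8.4 kcal/mol at B3LYP-D3(BJ)/def2-TZVP, 10.1 kcal/mol at ωB97X-D/def2-TZVP and 8.5 kcal/mol at ωB97M-V/def2-TZVP. From B3LYP-D3(BJ)/def2-SVP to B3LYP-D3(BJ)/def2-TZVP//B3LYP-D3(BJ)/def2-SVP the barrier, counted from the separated molecules, rises by 5.0 kcal/mol; both barriers are in electronic energy in the gas phase. In the same way, from B3LYP-D3(BJ)/def2-SVP to ωB97X-D/def2-TZVP//B3LYP-D3(BJ)/def2-SVP the barrier, counted from the separated molecules, rises by 6.7 kcal/mol; both barriers are in electronic energy in the gas phase.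

Last comes where the step leads. The path ends with a reaction energy that comes to -27.1 kcal/mol between the minima at the two ends of the path, in electronic energy at ωB97M-V/def2-TZVP//B3LYP-D3(BJ)/def2-SVP in the gas phase. The optimisation level gives a reaction energy that comes to -21.6 kcal/mol between the minima at the two ends of the path, in electronic energy at B3LYP-D3(BJ)/def2-SVP in the gas phase. The whole step delivers a reaction energy that comes to -35.6 kcal/mol between the separate, relaxed molecules of the two sides, in electronic energy at ωB97M-V/def2-TZVP//B3LYP-D3(BJ)/def2-SVP in the gas phase. The blind forecast of -33.0 kcal/mol for the reaction energy in electronic energy between the separate, relaxed molecules of the two sides at ωB97M-V/def2-TZVP//B3LYP-D3(BJ)/def2-SVP in the gas phase turned out 2.6 kcal/mol too high.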